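The drawing shows where the groups sit: `COC(=O)[C:7](=[CH2:3])[CH2:6][CH2:5][C:8](C(F)(F)F)=[CH2:1]>>COC(=O)[C:7]([CH2:3][CH2:1][C:8](C(F)(F)F)=[CH2:5])=[CH2:6]`. The methyl ester stands on C7 and the trifluoromethyl group stands on C8. C7 carries a methylene end, C3, through a double bond, and C8 carries another methylene end, C1, the same way. Two plain methylene carbons, C6 and C5, link C7 to C8. So the chain of six runs C3, C7, C6, C5, C8, C1, and both substituents stand on its inner carbons, with bare methylenes at the two ends.

The step drawn here, read from left to right, is a Cope rearrangement. The molecules on the two sides of this step are the same, though atoms have changed places: the step is degenerate.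

Bond by bond, C3-C1 forms and C6-C5 breaks. C7-C6 rises to a double bond and C5-C8 rises to a double bond, while C3-C7 drops to a single bond and C8-C1 drops to a single bond. At the saddle point these six carbons make a ring, and its shape is a chair.

The forecaster reasoned that C7 and C8 would carry the most radical-like character at the saddle point. The forecaster expected the ester group to spread that character well. It thought the trifluoromethyl group would help more weakly through its inductive pull. The forecaster pictured a tighter and more diyl-like transition state. Both effects should trim the barrier below that of the unsubstituted parent. The forecaster reasoned that the two ends of the step would match in energy. It expected one slight uphill remainder from a product conformer that differed from the lowest reactant minimum.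

How high is the climb, then? The level is ωB97M-V/def2-TZVP//B3LYP-D3(BJ)/def2-SVP in the gas phase, the energies are given in electronic energy and a barrier is counted from the reactant at its lowest located minimum, unless something else is named. The step carries a 32.1 kcal/mol barrier at ωB97M-V/def2-TZVP//B3LYP-D3(BJ)/def2-SVP in the gas phase, in electronic energy, above the reactant at its lowest located minimum. As for the height of the climb, the blind forecast of 30.0 kcal/mol for the barrier in electronic energy above the reactant at its lowest located minimum at ωB97M-V/def2-TZVP//B3LYP-D3(BJ)/def2-SVP in the gas phase came out 2.1 kcal/mol too low.

Now keep the structures and change only the method. One set of structures, the saddle point and the minima on both sides as optimised at B3LYP-D3(BJ)/def2-SVP, gives a barrier in electronic energy above the reactant at its lowest located minimum in the gas phase of 26.5 kcal/mol at B3LYP-D3(BJ)/def2-SVP, 24.2 kcal/mol at PBE0-D3(BJ)/def2-SVP, 30.0 kcal/mol at ωB97X-D/6-311+G(d,p), 29.7 kcal/mol at ωB97X-D/def2-SVP and 32.1 kcal/mol at ωB97M-V/def2-TZVP. One method at a time, set against B3LYP-D3(BJ)/def2-SVP, PBE0-D3(BJ)/def2-SVP//B3LYP-D3(BJ)/def2-SVP lowers the barrier, counted from the reactant at its lowest located minimum, by 2.3 kcal/mol; both barriers are in electronic energy in the gas phase. Next, set against B3LYP-D3(BJ)/def2-SVP, ωB97X-D/def2-SVP//B3LYP-D3(BJ)/def2-SVP raises the barrier, counted from the reactant at its lowest located minimum, by 3.2 kcal/mol; both barriers are in electronic energy in the gas phase. Then, set against B3LYP-D3(BJ)/def2-SVP, ωB97X-D/6-311+G(d,p)//B3LYP-D3(BJ)/def2-SVP raises the barrier, counted from the reactant at its lowest located minimum, by 3.5 kcal/mol; both barriers are in electronic energy in the gas phase.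

Where does the step lead? The step ends on a reaction energy of 0.0 kcal/mol at ωB97M-V/def2-TZVP//B3LYP-D3(BJ)/def2-SVP in the gas phase, in electronic energy, between the reactant and the product, each at its lowest located minimum. The blind forecast of 0.5 kcal/mol for the reaction energy in electronic energy between the reactant and the product, each at its lowest located minimum at ωB97M-V/def2-TZVP//B3LYP-D3(BJ)/def2-SVP in the gas phase came out 0.5 kcal/mol too high, which counts as a hit. The path carries a reaction energy of -0.7 kcal/mol at ωB97M-V/def2-TZVP//B3LYP-D3(BJ)/def2-SVP in the gas phase, in electronic energy, between the minima at the two ends of the path. The same path also carries a reaction energy of -0.6 kcal/mol at B3LYP-D3(BJ)/def2-SVP in the gas phase, in electronic energy, between the minima at the two ends of the path.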